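`C[Si](C)(C)[C:3]([CH2:6][SiH:7](C)C)=[O:5]>>C[Si](C)(C)[C:3](=[CH2:6])[O:5][SiH:7](C)C`

`C[SiH:7](C)[CH2:6][C:3](c1c(F)c(F)c(F)c(F)c1F)=[O:5]>>C[SiH:7](C)[O:5][C:3](c1c(F)c(F)c(F)c(F)c1F)=[CH2:6]`

As drawn, from left to right, either reaction is a 1,3-shift of a silyl group from carbon to oxygen.

Both reactions share one reacting chain of four atoms: O5, C3, C6 and Si7. In each reactant, C3 is a carbonyl carbon, double-bonded to O5 and single-bonded to the methylene carbon C6. C6 carries a dimethylsilyl group whose silicon, Si7, bears two methyl groups and a hydrogen. In each reaction the bond Si7-O5 forms and the bond Si7-C6 breaks. C6-C3 rises to a double bond, and C3-O5 drops to a single bond. The hydrogen and the two methyl groups on Si7 remain on it.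

The one group that is changed is the third substituent on C3. In the trimethylsilyl member it is a trimethylsilyl group, joined to C3 through a silicon atom of its own that carries three methyl groups, and the reactant is an acylsilane. In the pentafluorophenyl member it is a benzene ring bearing five fluorine atoms, joined to C3 through a ring carbon, and the reactant is an aryl ketone. The group stands on C3, next to O5 and C6, and none of its own bonds forms or breaks. Each product is a silyl enol ether: C3 keeps the changed group, is double-bonded to the methylene carbon C6 and is single-bonded to O5, which now carries the dimethylsilyl group.

Two barriers that lie 1.0 kcal/mol or less apart count as too close to call; the zero of both barriers is the reactant at its lowest located minimum; electronic energy and the level B3LYP-D3(BJ)/def2-SVP apply to every barrier here; the geometries come from the gas phase for both media. In the gas phase the barrier is 33.0 kcal/mol for the trimethylsilyl member and 36.3 kcal/mol for the pentafluorophenyl member; the trimethylsilyl member's is the lower by 3.3 kcal/mol. The trimethylsilyl member's barrier stands at 34.2 kcal/mol and the pentafluorophenyl member's at 37.4 kcal/mol in a conductor-like polarizable continuum model of acetonitrile, a gap of 3.2 kcal/mol with the trimethylsilyl member as the lower. With the change of medium the trimethylsilyl member's barrier moves by +1.2 kcal/mol and the pentafluorophenyl member's by +1.1 kcal/mol; the pentafluorophenyl member's barrier less the trimethylsilyl member's makes a gap of +3.3 kcal/mol before the change and of +3.2 kcal/mol after, a move of 0.1 kcal/mol. With 196 pairs of 185 reactions of this class counted, a gap moves by 0.5 kcal/mol in the median where a barrier moves by 0.8 kcal/mol (sizes alone), and by 0.9 kcal/mol or less in eight pairs of ten; the order that is called in the gas phase, in 127 pairs, stands in the conductor-like model of acetonitrile in 114, is turned round in none and is too close to call in 13; this pair is among those counted. Should a further pair of this class come up, carry the gap over from the gas phase to the conductor-like model of acetonitrile unchanged and allow 0.9 kcal/mol, which covers eight cases of ten; a barrier by itself moves by 0.8 kcal/mol in the median, more than a gap (0.5 kcal/mol) but less than twice as far; these numbers leave aside how near the continuum model comes to the truth. For this pair the gap's move is 0.1 kcal/mol: within the 0.9 kcal/mol that covers eight cases of ten; the trimethylsilyl member has the lower barrier in the gas phase and in the conductor-like model of acetonitrile alike: the order holds.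

How often such an estimate holds was counted on some computed cases of the class; for further cases it may hold less often.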